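Student: In `C/[N+:8]([O-:3])=[CH:5]/c1ccc(F)cc1.FC(F)[C:7]#[CH:6]>>C[N:8]1[O:3][C:7](C(F)F)=[CH:6][C@@H:5]1c1ccc(F)cc1`, how high is the barrier, and how much does that number depend on the level of theory?

Tutor: Start with the bonds. C5-C6 and O3-C7 are the two that form. In the product, N8, O3, C7, C6 and C5 stand in a ring of five atoms. C5-N8, drawn double on the left, drops to a single bond. C6-C7 is drawn triple on the left and double on the right. C5 carries the fluorophenyl ring and N8 the methyl group, while C7 carries the difluoromethyl group and C6 keeps its hydrogen. As drawn, from left to right, this step is a 1,3-dipolar cycloaddition of a nitrone to an alkyne.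

The saddle point and the minima on both sides were optimised at B3LYP-D3(BJ)/def2-SVP. At that saddle point the reacting atoms form a ring of five atoms. Every other level below is a single point on those structures. Two questions are open: how high does the saddle point stand above the separated molecules, and how large is the shift from one level to the next?

What follows is electronic energy at B3LYP-D3(BJ)/def2-SVP in the gas phase, with each barrier counted from the separated molecules, wherever nothing else is named. The calculation gives the step a 7.8 kcal/mol barrier in electronic energy above the separated molecules at B3LYP-D3(BJ)/def2-SVP in the gas phase. Alongside it stands a reaction energy of -47.0 kcal/mol in electronic energy between the separate, relaxed molecules of the two sides at B3LYP-D3(BJ)/def2-SVP in the gas phase.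

What does the dispersion term contribute? At B3LYP-D3(BJ)/def2-SVP, in electronic energy, the D3(BJ) dispersion term lowers the barrier, counted from the separated molecules, by 7.7 kcal/mol. And with that term left off? The step then faces a 15.5 kcal/mol barrier in electronic energy above the separated molecules at B3LYP/def2-SVP//B3LYP-D3(BJ)/def2-SVP in the gas phase. Alongside it stands a reaction energy of -40.9 kcal/mol in electronic energy between the separate, relaxed molecules of the two sides at B3LYP/def2-SVP//B3LYP-D3(BJ)/def2-SVP in the gas phase.

Now the basis set changes, and the dispersion term stays off. Here the step faces a 14.9 kcal/mol barrier in electronic energy above the separated molecules at B3LYP/6-31G(d)//B3LYP-D3(BJ)/def2-SVP in the gas phase, next to a reaction energy of -42.3 kcal/mol in electronic energy between the separate, relaxed molecules of the two sides at B3LYP/6-31G(d)//B3LYP-D3(BJ)/def2-SVP in the gas phase. In electronic energy in the gas phase, the change from B3LYP-D3(BJ)/def2-SVP to B3LYP/6-31G(d)//B3LYP-D3(BJ)/def2-SVP raises the barrier, counted from the separated molecules, by 7.1 kcal/mol.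

Then the dispersion term returns, with a third basis set. This single point yields a 12.8 kcal/mol barrier in electronic energy above the separated molecules at B3LYP-D3(BJ)/def2-TZVP//B3LYP-D3(BJ)/def2-SVP in the gas phase, next to a reaction energy of -39.6 kcal/mol in electronic energy between the separate, relaxed molecules of the two sides at B3LYP-D3(BJ)/def2-TZVP//B3LYP-D3(BJ)/def2-SVP in the gas phase. In electronic energy in the gas phase, the change from B3LYP-D3(BJ)/def2-SVP to B3LYP-D3(BJ)/def2-TZVP//B3LYP-D3(BJ)/def2-SVP raises the barrier, counted from the separated molecules, by 5.0 kcal/mol.

Two further levels carry other functionals. One of them yields an 8.8 kcal/mol barrier in electronic energy above the separated molecules at M06-2X/6-31G(d)//B3LYP-D3(BJ)/def2-SVP in the gas phase, next to a reaction energy of -53.9 kcal/mol in electronic energy between the separate, relaxed molecules of the two sides at M06-2X/6-31G(d)//B3LYP-D3(BJ)/def2-SVP in the gas phase. The other yields a 10.7 kcal/mol barrier in electronic energy above the separated molecules at PBE0-D3(BJ)/def2-TZVP//B3LYP-D3(BJ)/def2-SVP in the gas phase, next to a reaction energy of -49.0 kcal/mol in electronic energy between the separate, relaxed molecules of the two sides at PBE0-D3(BJ)/def2-TZVP//B3LYP-D3(BJ)/def2-SVP in the gas phase. In electronic energy in the gas phase, the change from B3LYP-D3(BJ)/def2-SVP to PBE0-D3(BJ)/def2-TZVP//B3LYP-D3(BJ)/def2-SVP raises the barrier, counted from the separated molecules, by 2.9 kcal/mol.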